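Here is the molecule you asked about, the one whose two rings you wanted to see turn: `CCS(=O)(=O)Nc1c[c:7]([F:2])[c:1](-[c:10]2[cH:3]cc(C#N)[n:8]2[CH3:9])[cH:5]c1F`. Start at the far end, with the ethyl group on the sulfonyl sulfur. That sulfur carries two oxygens and a nitrogen, and the nitrogen, which keeps a hydrogen, joins a benzene ring. Walk around that ring past the carbon carrying a fluorine, go on through C5, and you arrive at C1. From there the bond C1-C10 leads into a pyrrole ring, which has a nitrile group on the carbon beside N8. That bond is the moving part, with a ring at each end of it. The neural network potential OrbMol v2 supplied both energies and geometries. Now look at the drawing again and name the motion. The motion is a biaryl-type turn through the plane. Next to the axis, N8 bears a methyl group, C3 bears a hydrogen, C7 bears a fluorine and C5 bears a hydrogen.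

The drawing leaves several questions open. Which atoms meet on the way through? How far does the twist go on each side of the turn? How near do the meeting atoms come? Does the axis itself change length, and does the ring open its angle? What does the passage cost, and where does it end?

Going through the plane brings C7 past C3 and C5 past N8. The twist of one ring against the other reads 0° at the saddle, against about 50° before the turn and about 50° after the turn. At the transition state the torsion angle C7-C1-C10-N8 comes to 180°. The potential imitates ωB97M-V in def2-TZVPD. At the saddle point, where C7 meets C3, F2···H3 is down to 2.12 Å. At the saddle point, where C5 meets N8, H5···H9 is down to 2.04 Å. C1-C10 stands at 1.48 Å at the saddle, against 1.47 Å before the turn and 1.47 Å after the turn. The angle C1-C10-N8 moves from 123° before the turn to 125° at the saddle point and to 123° after the turn.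

Now for the energies. Counting starts at the starting form, in gas-phase electronic energy. The passage costs a 4.4 kcal/mol barrier. The path started from one starting conformer. The end lies at 0.1 kcal/mol against the start, which counts as level. Only this passage was computed, not the one that brings C7 past N8.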